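`CC(N)C1(N)C[C:7]1=[O:8].[H][H]`

C7-O8 has to lose its double bond, and C7-Ha and O8-Hb are the bonds to make, while Hb-Ha is the bond to break, in `CC(N)C1(N)C[C:7]1=[O:8].[H][H]>>CC(N)C1(N)C[CH:7]1[OH:8]`. Steps of two public data sets, computed anew, with the same pattern of forming, breaking and order-changing bonds between the same elements make up its class.

A synthetic chemist sees two neutral molecules on the left. One is a cyclopropanone: a three-membered ring made of C7, a methylene carbon and a carbon with no hydrogen on it. C7 is the ketone carbon of that ring, joined to O8 by a double bond and to the two other ring carbons by single bonds. The ring carbon without hydrogen carries an amino group and a side chain. The first carbon of that side chain carries a methyl group, a second amino group and one hydrogen. Neither amino group is bonded to a reacting atom: one stands on a neighbour of C7, and the other stands one carbon beyond that neighbour.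

The other molecule is plain hydrogen, Hb bonded to Ha and to nothing else. It supplies both incoming hydrogen atoms, and the drawn step holds no metal, acid or base. Hb-Ha breaks, Ha goes to C7, Hb goes to O8, and C7-O8 drops to a single bond. At the saddle point C7, O8, Hb and Ha make a ring of four atoms.

The product is a cyclopropanol, with the three-membered ring, the amino groups and the side chain drawn as they were. C7 now bears Ha and a hydroxyl group, and that hydroxyl group is O8 with Hb on it.

Barriers from the separated molecules, in electronic energy, in the gas phase, on geometries optimised at B3LYP-D3(BJ)/def2-SVP. From B3LYP/def2-SVP to B3LYP-D3(BJ)/def2-SVP this step's barrier goes from 63.6 kcal/mol to 61.2 kcal/mol: by -2.4 kcal/mol. Over 44 steps of the class, computed alike, that change has a median of -2.2 kcal/mol; its middle eight tenths run from -2.7 kcal/mol to -1.7 kcal/mol: this step lies inside that span. What to allow for on a next step of this class computed alike: 0.5 kcal/mol around the barrier at B3LYP/def2-SVP with the class's median added, as in eight of ten or more of these steps. For this step the sum is 61.4 kcal/mol and the barrier at B3LYP-D3(BJ)/def2-SVP 61.2 kcal/mol: 0.2 kcal/mol apart, within the allowance; with nothing added the two barriers lie 2.4 kcal/mol apart; this step is one of the 44 steps counted.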